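`COc1ccc2c(c1)[C:8](=[O:7])[C@@H](Cc1ccncc1)CC2.[MnH:4]<-1<-2(<-[C-]#[O+])(<-[NH:6](CC[P:3]1(C)C)CC[P:2]2(C)C)<-[C-]#[O+]`

The methoxy group, the pyridylmethyl branch and the fused rings of the ketone stay in place on both sides of this step, and Mn4 keeps every ligand apart from H4. The step runs `COc1ccc2c(c1)[C:8](=[O:7])[C@@H](Cc1ccncc1)CC2.[MnH:4]<-1<-2(<-[C-]#[O+])(<-[NH:6](CC[P:3]1(C)C)CC[P:2]2(C)C)<-[C-]#[O+]>>COc1ccc2c(c1)[C@@H:8]([O-:7])[C@@H](Cc1ccncc1)CC2.[Mn+:4]<-1<-2(<-[C-]#[O+])(<-[NH:6](CC[P:3]1(C)C)CC[P:2]2(C)C)<-[C-]#[O+]`. The step is the shift of a hydride from a pincer complex of manganese to a carbonyl group, as far as the ion pair. By the drawing, C8-H4 forms while Mn4-H4 breaks. The carbonyl group of the ketone carries C8 and O7, and the amine of the pincer carries H6 on N6. The ligands of Mn4 at the start include two carbon monoxide ligands and an amine pincer with two dimethylphosphino arms. The two drawn molecules make up one complex at the start. The energies and coordinates were taken from OrbMol v2, which is a neural network potential. All three points were calculated as singlets.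

The forecaster had the structures, the type of step, the method and a remark on the start, but no number. The forecaster judged H4 quite hydridic, as it sat opposite a strongly accepting carbon monoxide ligand while the phosphine arms and the amine pushed density onto the metal. It reasoned, mistakenly, that the carbonyl ligands helped the metal tolerate losing H4 and becoming cationic; they are π acceptors, and it is the phosphine and amine donors that stabilise the positive charge. It rated the ketone a moderately poor acceptor, its carbonyl conjugated with the aryl ring and C8 hindered by the pyridylmethyl branch, while the methoxy group, roughly meta to the carbonyl, did little either way. It gave the key assistance to H6, which it expected to hydrogen-bond to O7 as charge built there. It reasoned that charge separation in the gas phase was normally very costly, but that the hydrogen bond and strong electrostatic attraction held the alkoxide tight against the cation, leaving the ion pair only modestly above the start. It expected a moderate barrier, with the developing charge separation only partly repaid by the hydrogen bond. As the step ran uphill, it placed the saddle point somewhat late, with Mn4-H4 stretched and C8-H4 still clearly longer than a finished bond.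

OrbMol v2 imitates ωB97M-V/def2-TZVPD; a small network taught at that level on similar steps corrected the electronic energies. Electronic energies include no zero-point energy, while a hydrogen moves in this step. Gas-phase electronic energy is meant, measured from the first minimum. The calculation found a climb of 8.5 kcal/mol to the saddle point. The barrier starts from one arrangement and conformer of the partners, and a lower one is not ruled out. The guess for the barrier, 15.0 kcal/mol, proved 6.5 kcal/mol too high. The step ends 4.6 kcal/mol above its start, which leaves a barrier of 3.9 kcal/mol for the way back. The guess for end minus start, 6.0 kcal/mol, proved 1.4 kcal/mol too high.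

The forecast also named distances for the moving hydrogen. C8-H4 reads 1.63 Å at the top of the barrier, and Mn4-H4 reads 1.73 Å at the top of the barrier. The guess for C8-H4 in the transition structure, 1.52 Å, proved 0.11 Å too short, and the forecast of 1.80 Å for Mn4-H4 in the transition structure turned out 0.07 Å too long. The amine hydrogen takes part as well. At the top of the barrier O7···H6 measures 1.72 Å, while at the top of the barrier N6-H6 reads 1.03 Å. O7-C8 is 1.25 Å at the top of the barrier. The pincer stays on the metal throughout. Mn4-N6 reads 2.14 Å at the top of the barrier, and Mn4-P3 stands at 2.26 Å at the top of the barrier. Mn4-P2 reads 2.26 Å at the top of the barrier, and at the top of the barrier the angle Mn4-H4-C8 comes to 152°.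

The step ends at an ion pair, in which O7 is held by H6 on N6, and at the end H4 still bridges to Mn4, although the drawing gives no bond. No bond lengths are given for the start and the end, as too few were checked. The other steps of the cycle were not computed.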